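One bond has to be made and one has to be broken in `C[C:1](=[O:6])[CH2:4][B:8](c1ccoc1)c1ccoc1>>C[C:1]([O:6][B:8](c1ccoc1)c1ccoc1)=[CH2:4]`: B8-O6 forms and B8-C4 breaks. As drawn, from left to right, this step is a 1,3-shift of boron from carbon to oxygen in an alpha-boryl ketone. I read the reactant along its reacting chain. O6 is the ketone oxygen, doubly bonded to C1 and bonded to nothing else. C1 is the ketone carbon, and besides O6 it carries a plain methyl group and C4. C4 is a methylene carbon with two hydrogens, and it sits between C1 and B8. B8 carries three groups: C4 and two identical furan rings. Each of those rings has five members, one of them oxygen, and each is tied to boron through a ring carbon with one other ring carbon between it and the ring oxygen. No bond inside either ring is among the bonds that change. The molecule carries no formal charge, and boron has three bonds in it. Along the chain, three bonds separate B8 from O6: B8-C4, C4-C1 and C1-O6. The boron has to leave C4 and end up on O6, and the other two bonds of the chain change in the same step. C4-C1, a single bond in the reactant, rises to a double bond, and C1-O6 drops to a single bond. What is new in the product, `[CH2:4]=[C:1](C)[O:6][B:8](c1ccoc1)c1ccoc1`, is a boron-oxygen link and a carbon-carbon double bond. C4 ends as a terminal methylene group, and O6 bridges C1 and B8, which still bears both furan rings.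
Counted from the reactant at its lowest located minimum: electronic energies, gas phase, geometries from B3LYP-D3(BJ)/def2-SVP throughout. Between M06-2X/def2-TZVP and ωB97M-V/def2-TZVP this step's barrier moves by -0.1 kcal/mol: from 14.1 kcal/mol to 14.0 kcal/mol. Among the 59 steps of its class computed alike the median move is +0.5 kcal/mol; between +0.1 kcal/mol and +1.0 kcal/mol lie eight of ten: this step lies under the lower end of that span. The class's median move, +0.5 kcal/mol, is small: what counts on a next step of this class computed alike is the allowance: the barrier at M06-2X/def2-TZVP with the median added came within 0.5 kcal/mol of the barrier at ωB97M-V/def2-TZVP in eight of ten or more of these steps. For this step the sum did not come within the allowance: 14.6 kcal/mol, 0.6 kcal/mol from its barrier at ωB97M-V/def2-TZVP; with nothing added the two barriers lie 0.1 kcal/mol apart; this step is one of the 59 steps counted.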